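`C/[CH:4]=[N+:2](/C)[O-:7].FC(F)(F)OC[C:3]#[CH:5]>>C[C@H:4]1[N:2](C)[O:7][C:3](COC(F)(F)F)=[CH:5]1`

`C=C/[CH:4]=[N+:2](/C)[O-:7].FC(F)(F)OC[C:3]#[CH:5]>>C=C[C@@H:4]1[N:2](C)[O:7][C:3](COC(F)(F)F)=[CH:5]1`

Read from left to right, both reactions drawn here are of one class: each is a 1,3-dipolar cycloaddition of a nitrone to an alkyne.

Same in both the methyl member and the vinyl member: the alkyne partner and the nitrone core. The alkyne is terminal: C5 carries its hydrogen, and C3 carries a methylene group joined through oxygen to a trifluoromethyl group. In the nitrone, C4 is double-bonded to N2; N2 has the positive formal charge and a methyl group of its own, and O7, single-bonded to N2, has the negative one. The bond changes are also shared. C4-C5 forms and O7-C3 forms, so the C4, N2, O7 unit closes onto the two alkyne carbons. C4-N2 drops to a single bond, and C5-C3 goes from triple to double. No bond breaks as drawn. The one changed group sits on C4: the methyl member has a methyl group there, the vinyl member a vinyl group. Either way it is attached directly to an atom that gains a bond. Each product is a five-membered ring of C4, N2, O7, C3 and C5 with no formal charges. C5-C3 is its double bond, C3 keeps the side chain, and C4 holds one hydrogen plus the varied group.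

The kind of energy and the level stay the same throughout: electronic energy, at B3LYP-D3(BJ)/def2-SVP; each structure is the one optimised in the gas phase, with the solvent model added by a single-point calculation; a barrier means, for both members, the height above the separated molecules; a gap is called only where it is larger than 1.0 kcal/mol.

In the gas phase the barrier is 5.2 kcal/mol for the methyl member and 7.4 kcal/mol for the vinyl member, a gap of 2.2 kcal/mol with the methyl member as the lower.

In a conductor-like polarizable continuum model of toluene, the methyl member has a barrier of 7.7 kcal/mol and the vinyl member one of 9.7 kcal/mol: the methyl member has the lower barrier, by 2.0 kcal/mol.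

The change from the gas phase to the conductor-like model of toluene moves the methyl member's barrier by +2.5 kcal/mol and the vinyl member's by +2.3 kcal/mol: the gap (the vinyl member's barrier less the methyl member's) goes from +2.2 kcal/mol to +2.0 kcal/mol and so moves by 0.2 kcal/mol.

For the 334 pairs counted in this class, which 339 reactions make up, the median size of a barrier's move is 2.2 kcal/mol, that of a gap's move 0.2 kcal/mol; 0.5 kcal/mol or less is the move of eight gaps in ten; 224 of the pairs have a gap that is called in the gas phase: in the conductor-like model of toluene the order is kept in 210 of these, turned round in none and too close to call in 14; this pair is among those counted.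

If a further pair of this class is in question, carry the gap over from the gas phase to the conductor-like model of toluene unchanged and allow 0.5 kcal/mol, which covers eight cases of ten; a single barrier is another matter: its median move, 2.2 kcal/mol, is at least twice the gap's, 0.2 kcal/mol; these numbers are on the change of medium alone, not on how true the continuum model is.

This pair's own move of the gap, 0.2 kcal/mol, lies within the 0.5 kcal/mol that covers eight cases of ten; and the order stands: the lower barrier is the methyl member's in the gas phase and in the conductor-like model of toluene.

How often such an estimate holds was counted on some computed cases of the class; for further cases it may hold less often.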